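`c1csc([C:2]#[N+:1][O-:8])c1.C[C:7](C(F)(F)F)=[CH2:4]`

The ring in which the bonds change has five atoms, C2, N1, O8, C4 and C7, and the step that closes it is drawn as `c1csc([C:2]#[N+:1][O-:8])c1.C[C:7](C(F)(F)F)=[CH2:4]>>C[C@@:7]1(C(F)(F)F)[C:2](c2cccs2)=[N:1][O:8][CH2:4]1`. The step drawn here, read from left to right, is a 1,3-dipolar cycloaddition of a nitrile oxide to an alkene. Two bonds form between the partners, C2-C7 and O8-C4. C7-C4 drops to a single bond, and C2-N1 is drawn triple on the left and double on the right. C2 carries the thiophene ring on both sides, C7 carries the methyl and trifluoromethyl groups, and C4 is the methylene end of the alkene.

One saddle point connects these two sides, yet its barrier can be quoted as several numbers, all of them correct. How high is it in each kind of energy? And from which starting point is the height counted?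

One convention serves as the base. The setting, unless another is named: electronic energy, ωB97M-V/def2-TZVP//B3LYP-D3(BJ)/def2-SVP, the gas phase, with a barrier measured from the separated molecules. On that footing the calculation arrives at a barrier that comes to 14.1 kcal/mol above the separated molecules, in electronic energy at ωB97M-V/def2-TZVP//B3LYP-D3(BJ)/def2-SVP in the gas phase. Zero-point energy enters next, and the step then shows a barrier that comes to 14.7 kcal/mol above the separated molecules, in electronic energy with zero-point energy at ωB97M-V/def2-TZVP//B3LYP-D3(BJ)/def2-SVP in the gas phase. The enthalpy counterpart is a barrier that comes to 14.4 kcal/mol above the separated molecules, in enthalpy at ωB97M-V/def2-TZVP//B3LYP-D3(BJ)/def2-SVP in the gas phase.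

The free energy of activation is the difference in free energy between the saddle point and its starting point, the quantity that transition state theory places in the exponent of the rate constant. Taken harmonically, the step presents a barrier that comes to 27.6 kcal/mol above the separated molecules, in free energy (harmonic, 1 atm) at ωB97M-V/def2-TZVP//B3LYP-D3(BJ)/def2-SVP in the gas phase. Grimme's treatment of the low modes turns this into a barrier that comes to 28.6 kcal/mol above the separated molecules, in free energy (low modes after Grimme, 1 atm) at ωB97M-V/def2-TZVP//B3LYP-D3(BJ)/def2-SVP in the gas phase. A change of standard state then leaves a barrier that comes to 26.7 kcal/mol above the separated molecules, in free energy (low modes after Grimme, 1 M) at ωB97M-V/def2-TZVP//B3LYP-D3(BJ)/def2-SVP in the gas phase. Seen as a shift, the barrier, counted from the separated molecules, rises by 12.6 kcal/mol when free energy (low modes after Grimme, 1 M) takes the place of electronic energy at B3LYP-D3(BJ)/def2-SVP in the gas phase.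

All of these count from the separated molecules. The reactant end of the path, however, is a minimum of its own, and a barrier can start there too. From there, the count in electronic energy yields a barrier that comes to 19.2 kcal/mol above the complex of the two partners, in electronic energy at ωB97M-V/def2-TZVP//B3LYP-D3(BJ)/def2-SVP in the gas phase. With Grimme's low modes and the same standard state, the free-energy count yields a barrier that comes to 20.8 kcal/mol above the complex of the two partners, in free energy (low modes after Grimme, 1 M) at ωB97M-V/def2-TZVP//B3LYP-D3(BJ)/def2-SVP in the gas phase.

How far apart do the two zeros lie with the basis used for the geometries? Counted from the complex of the two partners the barrier in electronic energy at B3LYP-D3(BJ)/def2-SVP in the gas phase is 7.2 kcal/mol higher than counted from the separated molecules. The depth of the complex is no sharp number here: in a double-zeta basis close partners borrow each other's basis functions, and that lowers both the complex and the transition state by a few kcal/mol against the separated molecules.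

What remains is where the step leads. The step has a reaction energy of -33.7 kcal/mol between the minima at the two ends of the path, in electronic energy at B3LYP-D3(BJ)/def2-SVP in the gas phase. The same step has a reaction energy of -41.9 kcal/mol between the minima at the two ends of the path, in electronic energy at ωB97M-V/def2-TZVP//B3LYP-D3(BJ)/def2-SVP in the gas phase.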